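`O=S(c1ccc(cc1)S(=O)(N1C[C@H]([C:3]([N:1]2[CH2:7][CH2:8][C:4]([CH2:9][CH2:2]2)([F:10])[F:5])=[O:6])CCC1)=O)(N1C[C@@H](CC1)O)=O`

A benzene ring carries two sulfonyl groups at opposite positions. One sulfonyl sulfur is bonded to the nitrogen of a pyrrolidine bearing a hydroxyl group, the other to the nitrogen of a piperidine, and a carbonyl carbon, C3, joins that piperidine to N1 of a second piperidine.

`O=S(c1ccc(cc1)S(=O)(N1C[C@H]([C:3]([N:1]2[CH2:7][CH2:8][C:4]([CH2:9][CH2:2]2)([F:10])[F:5])=[O:6])CCC1)=O)(N1C[C@@H](CC1)O)=O`

The moving part is this second ring, built from N1, C2, C9, C4, C8 and C7, with C4 opposite N1 and carrying F5 and F10. The step is a piperidine ring leaving its chair. The atoms C2 and C7 flank N1, while C9 and C8 flank C4. The neural network potential OrbMol v2 supplied the structures and energies.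

The forecaster started from the familiar cost of forcing a saturated ring of this size out of its chair, where several ring bonds must eclipse on the way up and the twist-boat lies at about half that height. It judged N1 almost planar through conjugation with the carbonyl at C3, which removed one pair of axial-type contacts and eased the climb a little. Against that, it reasoned, the amide had to stay planar, holding C2 and C7 in place, and any pyramidalisation at the transition state cost a little back. At C4 one fluorine had to be axial whichever way the ring sat, yet the forecaster thought fluorine too small to add much penalty and saw only a touch of torsional stiffness from the neighbouring bonds. It took the shifting alignment of the fluorine and amide dipoles as a minor correction and treated the distant sulfonyl-bearing part as a spectator. It therefore settled on values barely different from those of the plain ring.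

In the chair, F5 on C4 is equatorial and F10 on C4 is axial. Whether this chair is the lower of the two was not computed. A chair lies at the start and a twist-boat at the end. Energies are gas-phase electronic energy, measured from the starting form, except where stated. The step requires a climb of 9.5 kcal/mol in electronic energy to the saddle point. One starting conformer underlies the barrier. With thermal terms included, this step carries a barrier of 9.8 kcal/mol in free energy at 298 K, Grimme's treatment of low modes. The guess of 10.3 kcal/mol for the barrier in electronic energy proved 0.8 kcal/mol too high. The second minimum sits 4.6 kcal/mol above the first in electronic energy. For end minus start in electronic energy the guess came to 5.0 kcal/mol, 0.4 kcal/mol too high. In free energy at 298 K, end minus start is 4.6 kcal/mol. The twist-boat then faces 4.9 kcal/mol in electronic energy for the reverse step. In the chair the ring's puckering amplitude is 0.56 Å, at the transition state 0.57 Å, in the twist-boat 0.75 Å. The potential stands in for ωB97M-V/def2-TZVPD. The twist about C3-N1 (zero when flat) measures about 20° in the transition structure. The step stops short of the inverted chair, which was not calculated.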